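What happens in this step, and how far does its barrier depend on the way the energy is calculated?

Amino groups sit on three of the four reacting carbons, and a methyl group sits on one of them: `C/[C:3](N)=[C:4](/N)[C:1](N)=[CH2:6]>>C[C@:3]1(N)[CH2:6][C:1](N)=[C:4]1N`. A carbon-carbon bond forms, a carbon-carbon single bond becomes a double bond and two carbon-carbon double bonds become single bonds: this pattern the step shares with the other members of its class, steps that start from one molecule, all from a public data set, all recomputed alike. Of a structure only the changing bonds, and which of them have an atom in common, decide on membership; 10 non-hydrogen atoms is the largest member's size.

The reactant is an open chain of four carbons with two double bonds, a diene, running C6, C1, C4, C3. C6 is a methylene end with two hydrogens and no other group. C1 and C4 are the inner carbons, joined by a single bond, and each carries one amino group. C3, the other end, carries an amino group and the methyl group. The drawing fixes the geometry at its double bond: the methyl group stands on the same side as C1, and the amino group on C3 stands on the same side as the amino group on C4. The two ends of the chain join as C3-C6 forms. C3-C4 drops to a single bond, C1-C6 drops to a single bond, and C1-C4 rises to a double bond. What is new in the product is a four-membered carbon ring, a cyclobutene. C3 now bears four different neighbours, a stereocentre drawn with one definite configuration, and C6 is a ring methylene.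

The geometries come from B3LYP-D3(BJ)/def2-SVP; the barriers, electronic energies in the gas phase, count from the minimum at the reactant end of the path. -1.1 kcal/mol: by so much this step's barrier moves from M06-2X/def2-TZVP, 36.3 kcal/mol, to ωB97M-V/def2-TZVP, 35.2 kcal/mol. Its class, 388 steps computed alike, has a median of -1.5 kcal/mol for that change, with eight of ten from -1.9 kcal/mol to -1.1 kcal/mol: this step lies at the upper edge of that span. With the median of the class added, the barrier at M06-2X/def2-TZVP met the one at ωB97M-V/def2-TZVP within 0.4 kcal/mol in eight of ten or more of the counted steps; the same sum and allowance serve for a next step computed alike. Taken as it is, this step's barrier at M06-2X/def2-TZVP misses the one at ωB97M-V/def2-TZVP by 1.1 kcal/mol; adding the median gives 34.8 kcal/mol and leaves 0.4 kcal/mol: within the allowance. This step is one of the 388 steps counted.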